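A: What happens along this step, `O=C(C(F)(F)F)/[CH:9]=[CH:5]/[CH:3]=[CH:6]\[CH:7]=[C:10]=[O:2]>>O=C(C(F)(F)F)[C@H:9]1[C:10](=[O:2])[CH:7]=[CH:6][CH:3]=[CH:5]1`?

B: How much of the new ring bond is present at the top of the climb? Start by reading the two sides of the arrow. On the left stands an open chain. C10 is the ketene carbon, double-bonded to O2 and to C7, and the chain runs on through C6, C3 and C5 to C9, which carries a carbonyl group bearing the trifluoromethyl group. On the right, C10 and C9 are joined in a six-membered ring. As drawn, from left to right, this step is a six-electron ring closure of a dienylketene to a cyclohexa-2,4-dienone.

One bond forms, C10-C9, and no bond breaks. Along the chain, C10-C7, C5-C9 and C6-C3 drop to single bonds, while C7-C6 and C3-C5 rise to double bonds. Here, by bond order is meant the Wiberg bond order in the IAO basis, by charge the IAO charge, at B3LYP-D3(BJ)/def2-SVP.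

How far apart are the two ends when the climb peaks? The optimised transition state shows a C10-C9 distance of 2.25 Å at the transition state, and the path ends with a C10-C9 distance of 1.55 Å at the product end of the path. The same structure has C10-C9 with a bond order of 0.25 at the transition state. C10-C9 has made 25% of its change in bond order, and this is an early transition state.

What about the bonds along the chain? Of those that end up single, the structure has C10-C7 with a bond order of 1.40 at the transition state, C5-C9 with a bond order of 1.43 and C6-C3 with a bond order of 1.46. The two that end up double have C7-C6 with a bond order of 1.35 and C3-C5 with a bond order of 1.37. Do these changes come in one go or in separate phases? Along the path the bonds change in one stage.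

Does charge shift at the two ends of the new bond? The calculation places a charge of 0.46 e on C10 at the reactant end of the path and a charge of 0.42 e on C10 at the transition state. At the other end it places a charge of -0.21 e on C9 at the reactant end of the path and a charge of -0.26 e on C9 at the transition state.

Now for the energies. Note that unless something else is named, an energy here is an electronic energy with zero-point energy at M06-2X/def2-TZVP on geometries from B3LYP-D3(BJ)/def2-SVP in the gas phase, and a barrier is counted from the minimum at the reactant end of the path. How high is the climb? The step has a barrier in electronic energy with zero-point energy above the minimum at the reactant end of the path at M06-2X/def2-TZVP//B3LYP-D3(BJ)/def2-SVP in the gas phase that comes to 9.5 kcal/mol. And where does the step end? Past the top comes a -18.4 kcal/mol reaction energy in electronic energy with zero-point energy between the minima at the two ends of the path at M06-2X/def2-TZVP//B3LYP-D3(BJ)/def2-SVP in the gas phase.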